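Look at `N[CH:7]=[CH2:1].N[C:5]1([OH:8])C[CH2:6]1>>N[CH:7]([CH3:1])[CH2:6]C[C:5](N)=[O:8]` and name the bonds that have to be made and broken: C1-H8 and C7-C6 form, O8-H8 and C6-C5 break. Steps of two public data sets, computed anew, with the same pattern of forming, breaking and order-changing bonds between the same elements make up its class.

What are the two molecules? The one on the left is aminoethene, an alkene of two carbons: C7 carries an amino group and one hydrogen, and C1 is the methylene end of the double bond. The other is an aminocyclopropanol, a three-membered carbon ring. C5 is the ring carbon that carries both an amino group and a hydroxyl group, with O8 bound to C5 and H8 bound to O8. C6 is a ring methylene bound to C5, and the third ring atom is an unlabelled methylene bound to both of them, with no bond of its own on the list of changes.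

Where does H8 go? It passes from O8 to C1, the alkene carbon with no amino group on it. And C6? It parts from C5, which opens the three-membered ring, and bonds to C7, the alkene carbon with the amino group. What becomes of the remaining bonds between these atoms? C5-O8 rises to a double bond, and C7-C1 drops to a single bond. At the saddle point the reacting atoms form a ring of six atoms: C1, H8, O8, C5, C6 and C7.

What comes out? One open chain, an amino amide, joined by the new C7-C6 bond: C1 is now a methyl group on C7, and C5 is the carbon of a primary amide.

Barriers from the separated molecules, in electronic energy, in the gas phase, on geometries optimised at B3LYP-D3(BJ)/def2-SVP. This step's barrier is 31.1 kcal/mol at B3LYP/def2-SVP and 24.9 kcal/mol at B3LYP-D3(BJ)/def2-SVP: it moves by -6.2 kcal/mol. Over 68 steps of the class, computed alike, that change has a median of -6.6 kcal/mol; its middle eight tenths run from -8.1 kcal/mol to -5.6 kcal/mol: this step lies inside that span. A next step of this class computed alike: its barrier at B3LYP/def2-SVP plus the class's median, give or take 1.5 kcal/mol, is what to expect at B3LYP-D3(BJ)/def2-SVP: it held in eight of ten or more of these steps. For this step the sum is 24.5 kcal/mol and the barrier at B3LYP-D3(BJ)/def2-SVP 24.9 kcal/mol: 0.4 kcal/mol apart, within the allowance; taken as it is, the barrier at B3LYP/def2-SVP misses that at B3LYP-D3(BJ)/def2-SVP by 6.2 kcal/mol; this step is itself among the 68 steps counted.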